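`COC(=O)Oc1ccc([C:8]#[N+:3][S-:2])cc1.Br[C:6]#[CH:5]`

Two molecules stand on the left side of the step. In the first, C8 bears a benzene ring through a single bond, and the position para to C8 on that ring carries a methyl carbonate group, joined through oxygen. Within that group, a carbonyl carbon bears a methoxy group and the oxygen that leads to the ring. C8 is triple-bonded to N3, N3 carries a formal positive charge and is bonded to S2, and S2 carries a formal negative charge and has no other neighbour. The second molecule is a two-carbon alkyne: C6 bears bromine, C5 bears hydrogen, and no other group sits on either carbon. The reaction as drawn is `COC(=O)Oc1ccc([C:8]#[N+:3][S-:2])cc1.Br[C:6]#[CH:5]>>COC(=O)Oc1ccc(-[c:8]2[n:3][s:2][cH:5][c:6]2Br)cc1`. The step drawn here, read from left to right, is a 1,3-dipolar cycloaddition of a nitrile sulfide to an alkyne.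

Two bonds form, C8-C6 and S2-C5. Each joins one end of the three-atom chain C8, N3, S2 to one carbon of the alkyne. The product has a five-membered ring in which nitrogen and sulfur are neighbours. In that ring the aryl group on C8 and the bromine on C6 stand on adjacent atoms, and the hydrogen stays on C5, next to S2. C8-N3 and C6-C5 are drawn triple on the left; on the right both are ring bonds. The benzene ring and its methyl carbonate group are drawn alike on both sides. Two matters stay open in the drawing: the place of the transition state on the path and the height of its barrier.

For the path that connects these structures, energies are given in electronic energy at B3LYP-D3(BJ)/def2-SVP in the gas phase, unless something else is named, and a barrier is counted from the complex of the two partners. Further, bond orders are Wiberg bond orders in the IAO basis. The atoms to watch are the two pairs that must meet, C8 with C6 and S2 with C5. At 2% of the stretch of the path in which the bonds change the electronic energy at B3LYP-D3(BJ)/def2-SVP in the gas phase is 10.7 kcal/mol above the complex of the two partners, with C8-C6 at 2.72 Å (bond order 0.05), S2-C5 at 2.84 Å (0.09).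

Where does the transition state lie? The transition state lies at 24% of the stretch of the path in which the bonds change. Judged by how far the bond changes have come, the transition state is early. The path has a single stage.

How high is the barrier on the way to C8-C6 and S2-C5? The calculation gives a barrier in electronic energy above the complex of the two partners at B3LYP-D3(BJ)/def2-SVP in the gas phase that comes to 14.9 kcal/mol. Beside it stands a barrier in electronic energy above the complex of the two partners at ωB97M-V/def2-TZVP//B3LYP-D3(BJ)/def2-SVP in the gas phase that comes to 17.6 kcal/mol.

What are the lengths and bond orders of C8-C6 and S2-C5 past the transition state? At 76% of the stretch of the path in which the bonds change the electronic energy at B3LYP-D3(BJ)/def2-SVP in the gas phase is 37.1 kcal/mol below the complex of the two partners, with C8-C6 at 1.58 Å (bond order 1.03), S2-C5 at 2.19 Å (0.91).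

The point at 76% of that stretch is not the path's end: its energy stands 38.7 kcal/mol above the minimum at the product end of the path. The calculation finds a reaction energy in electronic energy between the minima at the two ends of the path at B3LYP-D3(BJ)/def2-SVP in the gas phase that comes to -75.8 kcal/mol. On the same geometries the more reliable ωB97M-V/def2-TZVP gives this step a reaction energy of -83.9 kcal/mol.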